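Could you walk me through this step, starting from the structures?

Gladly. Here is the step as drawn: `CC(C)/[C:6](C)=[S+:2]/[O-:3].C[C:7]#[C:1]Br>>CC(C)[C@:6]1(C)[S:2][O:3][C:7](C)=[C:1]1Br`. On the left stands `CC(C)/[C:6](C)=[S+:2]/[O-:3]`. Its C6 carries a methyl group and an isopropyl group and is double-bonded to S2. S2 bears a formal positive charge and is bonded to O3, which bears a formal negative charge. Next to it stands `C[C:7]#[C:1]Br`. Its C7 and C1 are joined by a triple bond, with a methyl group on C7 and the bromine on C1. The step drawn here, read from left to right, is a 1,3-dipolar cycloaddition of a sulfine (a thiocarbonyl oxide) to an alkyne.

Now read off what has to change. S2 sits between C6 and O3, so these three atoms form a chain whose two ends are C6 and O3. Two bonds form, C6-C1 and O3-C7: the carbon with the methyl and isopropyl groups takes the bromine-bearing C1, and O3 takes the methyl-bearing C7. On the right stands `CC(C)[C@:6]1(C)[S:2][O:3][C:7](C)=[C:1]1Br`. It has a five-membered ring and carries no formal charges. The ring runs C6, S2, O3, C7, C1 and back to C6. In that ring C6-S2 is a single bond and C1-C7 is a double bond. C6 now bears four different groups: the methyl group, the isopropyl group, S2 and C1.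

With the structures read, we can follow the path. The level is B3LYP-D3(BJ)/def2-SVP in the gas phase and the energies are given in electronic energy, unless something else is named; a barrier is counted from the complex of the two partners. Bond orders are Wiberg bond orders in the IAO basis. The path runs in one stage.

Where on the path does the transition state lie? The transition state lies at 36% of the stretch of the path in which the bonds change. Judged by how far the bond changes have come, the transition state is early. The atoms to watch there are C6 and C1, and O3 and C7. At 36% of the stretch of the path in which the bonds change the electronic energy at B3LYP-D3(BJ)/def2-SVP in the gas phase is 21.3 kcal/mol above the complex of the two partners, with C6-C1 at 2.32 Å (bond order 0.29), O3-C7 at 2.17 Å (0.28).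

How high is the climb to that point? The calculation gives a barrier of 21.3 kcal/mol in electronic energy above the complex of the two partners at B3LYP-D3(BJ)/def2-SVP in the gas phase. Beside it stands a barrier of 28.0 kcal/mol in electronic energy above the complex of the two partners at ωB97M-V/def2-TZVP//B3LYP-D3(BJ)/def2-SVP in the gas phase.

Beyond the transition state, the bonds to watch remain C6-C1 and O3-C7. At 97% of the stretch of the path in which the bonds change the electronic energy at B3LYP-D3(BJ)/def2-SVP in the gas phase is 34.2 kcal/mol below the complex of the two partners, with C6-C1 at 1.64 Å (bond order 0.94), O3-C7 at 1.43 Å (0.99). At 97% of that stretch the path is not yet at its end: the energy there lies 23.4 kcal/mol above the minimum at the product end of the path. The step has a reaction energy in electronic energy between the minima at the two ends of the path at B3LYP-D3(BJ)/def2-SVP in the gas phase that comes to -57.6 kcal/mol. The def2-SVP basis is too small for the bonds of oxidised sulfur. With the geometries unchanged, a better level, ωB97M-V/def2-TZVP, gives this step a reaction energy of -50.5 kcal/mol.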